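In `FC(F)(F)[C:3]#[N+:2][N-:5]c1ccccc1.c1coc([C:6]#[N:1])n1>>FC(F)(F)[c:3]1[n:2][n:5](-c2ccccc2)[c:6](-c2ncco2)[n:1]1`, a trifluoromethyl group sits on C3 and a phenyl group on N5. Between these two atoms stands N2, which carries the formal positive charge, while N5 carries the formal negative charge. The partner holds a cyano group, with C6 triple-bonded to N1. C6 is attached to a carbon of a five-membered ring, and that ring carbon lies between the ring oxygen and the ring nitrogen. Two bonds form, C3-N1 and N5-C6. They close a five-membered ring of C3, N2, N5, C6 and N1, with the phenyl group on N5 and the oxygen-containing ring on C6. The step drawn here, read from left to right, is a 1,3-dipolar cycloaddition of a nitrile imine to a cyano group. At the saddle point the reacting atoms form a ring of five atoms.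

The saddle point and the minima on both sides were optimised at B3LYP-D3(BJ)/def2-SVP, and every other level is a single point on those geometries. What barrier does each level give, what reaction energy goes with it, and how far does each barrier lie from the one at the geometry's own level? Here the level is B3LYP-D3(BJ)/def2-SVP in the gas phase, energies are told in electronic energy and a barrier is measured from the separated molecules, save where something else is named. The starting value is a barrier of 3.3 kcal/mol at B3LYP-D3(BJ)/def2-SVP in the gas phase, in electronic energy, above the separated molecules. A change of basis set gives a barrier of 2.9 kcal/mol at B3LYP-D3(BJ)/6-31G(d)//B3LYP-D3(BJ)/def2-SVP in the gas phase, in electronic energy, above the separated molecules. A second functional on that basis set gives a barrier of 6.8 kcal/mol at M06-2X/6-31G(d)//B3LYP-D3(BJ)/def2-SVP in the gas phase, in electronic energy, above the separated molecules. The calculation then arrives at a barrier of 5.5 kcal/mol at PBE0-D3(BJ)/def2-TZVP//B3LYP-D3(BJ)/def2-SVP in the gas phase, in electronic energy, above the separated molecules. The remaining level yields a barrier of 6.2 kcal/mol at ωB97X-D/def2-SVP//B3LYP-D3(BJ)/def2-SVP in the gas phase, in electronic energy, above the separated molecules.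

Now the reaction energies, in the same sequence of levels. The geometry's own level gives a -84.4 kcal/mol reaction energy at B3LYP-D3(BJ)/def2-SVP in the gas phase, in electronic energy, between the separate, relaxed molecules of the two sides. The next entry is a -83.6 kcal/mol reaction energy at B3LYP-D3(BJ)/6-31G(d)//B3LYP-D3(BJ)/def2-SVP in the gas phase, in electronic energy, between the separate, relaxed molecules of the two sides. After it stands a -91.4 kcal/mol reaction energy at M06-2X/6-31G(d)//B3LYP-D3(BJ)/def2-SVP in the gas phase, in electronic energy, between the separate, relaxed molecules of the two sides. The calculation then yields a -89.0 kcal/mol reaction energy at PBE0-D3(BJ)/def2-TZVP//B3LYP-D3(BJ)/def2-SVP in the gas phase, in electronic energy, between the separate, relaxed molecules of the two sides. The sequence closes with a -94.8 kcal/mol reaction energy at ωB97X-D/def2-SVP//B3LYP-D3(BJ)/def2-SVP in the gas phase, in electronic energy, between the separate, relaxed molecules of the two sides.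

How far does each barrier lie from the starting value? For the change of basis set, from B3LYP-D3(BJ)/def2-SVP to B3LYP-D3(BJ)/6-31G(d)//B3LYP-D3(BJ)/def2-SVP the barrier, counted from the separated molecules, moves by 0.4 kcal/mol: the two values count as about the same; both barriers are in electronic energy in the gas phase. For the second functional, from B3LYP-D3(BJ)/def2-SVP to M06-2X/6-31G(d)//B3LYP-D3(BJ)/def2-SVP the barrier, counted from the separated molecules, rises by 3.5 kcal/mol; both barriers are in electronic energy in the gas phase. The third pair of levels is next: from B3LYP-D3(BJ)/def2-SVP to PBE0-D3(BJ)/def2-TZVP//B3LYP-D3(BJ)/def2-SVP the barrier, counted from the separated molecules, rises by 2.2 kcal/mol; both barriers are in electronic energy in the gas phase. For the remaining level, from B3LYP-D3(BJ)/def2-SVP to ωB97X-D/def2-SVP//B3LYP-D3(BJ)/def2-SVP the barrier, counted from the separated molecules, rises by 2.9 kcal/mol; both barriers are in electronic energy in the gas phase.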